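Question: how high is the barrier for the addition of `C[N:2]=[N+:1]=[N-:7]` to `CC(=O)O[CH:6]=[C:9](C)C`, and how does that figure depend on the level of theory?

Start with the drawn structures. In the azide, N2 bears a methyl group, N1 is the central nitrogen with the formal positive charge, and N7 is the terminal nitrogen with the formal negative charge. In the alkene, C6 carries one hydrogen and the oxygen of the acetoxy group, while C9 carries two methyl groups. The product `CC(=O)O[C@@H:6]1[N:2](C)[N:1]=[N:7][C:9]1(C)C` is a ring of five atoms. To reach it, N2-C6 forms and N7-C9 forms, and C6-C9 and N1-N2 each drop to a single bond. At the transition state the reacting atoms form a ring of five atoms.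

The forecaster reasoned that the ester oxygen pushes density toward C9 and that N7 is the electrophilic end of the azide. This pairing was expected to make the addition easier than with a plain alkene. The forecaster thought that the substituents on both alkene carbons would hamper the approach, and it reasoned that azides are sluggish dipoles. The two influences were expected to offset each other roughly. For the reaction energy, the forecaster argued that two new single bonds in exchange for two pi components should release energy. That release was expected to be tempered by the closing of the ring, the loss of a substituted alkene and the new quaternary carbon.

Now the convention: barriers are counted from the separated molecules; unless something else is named they are given in electronic energy, in the gas phase, at ωB97M-V/def2-TZVP//B3LYP-D3(BJ)/def2-SVP. For this saddle point the calculation finds a 19.8 kcal/mol barrier in electronic energy above the separated molecules at ωB97M-V/def2-TZVP//B3LYP-D3(BJ)/def2-SVP in the gas phase. Set against this value, the blind forecast of 23.0 kcal/mol for the barrier in electronic energy above the separated molecules at ωB97M-V/def2-TZVP//B3LYP-D3(BJ)/def2-SVP in the gas phase was 3.2 kcal/mol too high. The product side lies at a -37.1 kcal/mol reaction energy in electronic energy between the separate, relaxed molecules of the two sides at ωB97M-V/def2-TZVP//B3LYP-D3(BJ)/def2-SVP in the gas phase. The blind forecast of -24.0 kcal/mol for the reaction energy in electronic energy between the separate, relaxed molecules of the two sides at ωB97M-V/def2-TZVP//B3LYP-D3(BJ)/def2-SVP in the gas phase was 13.1 kcal/mol too high.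

Next, the level is varied: on the geometries optimised at B3LYP-D3(BJ)/def2-SVP, the saddle point's and those of the minima on both sides, the barrier in electronic energy above the separated molecules in the gas phase comes to 13.7 kcal/mol at B3LYP-D3(BJ)/def2-SVP, 22.5 kcal/mol at M06-2X/def2-TZVP, 13.8 kcal/mol at PBE0-D3(BJ)/def2-SVP, 19.5 kcal/mol at ωB97X-D/6-311+G(d,p) and 19.8 kcal/mol at ωB97M-V/def2-TZVP. Taken against the geometry's own level, going from B3LYP-D3(BJ)/def2-SVP to PBE0-D3(BJ)/def2-SVP//B3LYP-D3(BJ)/def2-SVP, in electronic energy in the gas phase, moves the barrier, counted from the separated molecules, by 0.1 kcal/mol, which counts as about the same. With the next functional, going from B3LYP-D3(BJ)/def2-SVP to ωB97X-D/6-311+G(d,p)//B3LYP-D3(BJ)/def2-SVP, in electronic energy in the gas phase, raises the barrier, counted from the separated molecules, by 5.8 kcal/mol. Finally, going from B3LYP-D3(BJ)/def2-SVP to M06-2X/def2-TZVP//B3LYP-D3(BJ)/def2-SVP, in electronic energy in the gas phase, raises the barrier, counted from the separated molecules, by 8.8 kcal/mol.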